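The bonds at stake in `C[C:4]1=[CH:1][CH2:3][C:5](c2ccc(C(F)(F)F)cc2)=[CH:11][CH2:10]1>>C[c:4]1[cH:1][cH:3][c:5](-c2ccc(C(F)(F)F)cc2)[cH:11][cH:10]1.[H][H]` are three: H3-H10 forms, while H3-C3 and C10-H10 break. The central ring of the reactant has six atoms. C3 and C10 each give up one hydrogen, and they lie across that ring from each other. The methyl group stands on C4, and C5 bears an aryl ring carrying the trifluoromethyl group. In the product the central ring is an arene, and C3-C1, C3-C5, C4-C10 and C10-C11 gain double-bond character. As drawn, from left to right, this step is a loss of dihydrogen from a cyclohexa-1,4-diene to an arene.

What does it cost to reach the saddle point between these structures, and can a single number say it? Any answer starts from a convention. Energies are given in electronic energy at ωB97M-V/def2-TZVP//B3LYP-D3(BJ)/def2-SVP in the gas phase, unless something else is named, and a barrier is counted from the reactant at its lowest located minimum. On that convention, the calculation finds a barrier in electronic energy above the reactant at its lowest located minimum at ωB97M-V/def2-TZVP//B3LYP-D3(BJ)/def2-SVP in the gas phase that comes to 50.0 kcal/mol.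

That figure treats the nuclei as resting at each structure. Does the barrier move once the vibrations enter through their zero-point energy? With that term included, the step has a barrier in electronic energy with zero-point energy above the reactant at its lowest located minimum at ωB97M-V/def2-TZVP//B3LYP-D3(BJ)/def2-SVP in the gas phase that comes to 45.4 kcal/mol.

What does the same saddle point look like when the count moves on to enthalpy? The step then shows a barrier in enthalpy above the reactant at its lowest located minimum at ωB97M-V/def2-TZVP//B3LYP-D3(BJ)/def2-SVP in the gas phase that comes to 44.9 kcal/mol.

Which figure stands when the count goes on to free energy, with every vibration treated as harmonic and a fixed pressure as the reference? Here the calculation places a barrier in free energy (harmonic, 1 atm) above the reactant at its lowest located minimum at ωB97M-V/def2-TZVP//B3LYP-D3(BJ)/def2-SVP in the gas phase that comes to 46.0 kcal/mol.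

Do the low modes alter that figure when they are handled after Grimme? With that treatment, the step carries a barrier in free energy (low modes after Grimme, 1 atm) above the reactant at its lowest located minimum at ωB97M-V/def2-TZVP//B3LYP-D3(BJ)/def2-SVP in the gas phase that comes to 45.8 kcal/mol.

One choice remains, the reference state itself. The standard state of a free energy for a dissolved species is the fixed reference concentration to which that free energy is referred. Does a change from pressure to concentration move the barrier? With harmonic vibrations, the step has a barrier in free energy (harmonic, 1 M) above the reactant at its lowest located minimum at ωB97M-V/def2-TZVP//B3LYP-D3(BJ)/def2-SVP in the gas phase that comes to 46.0 kcal/mol. With the low modes after Grimme, it has a barrier in free energy (low modes after Grimme, 1 M) above the reactant at its lowest located minimum at ωB97M-V/def2-TZVP//B3LYP-D3(BJ)/def2-SVP in the gas phase that comes to 45.8 kcal/mol.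

Where does the step lead once the saddle point is passed? The path ends with a reaction energy of 0.7 kcal/mol in electronic energy between the minima at the two ends of the path at ωB97M-V/def2-TZVP//B3LYP-D3(BJ)/def2-SVP in the gas phase. It also shows a reaction energy of -1.6 kcal/mol in electronic energy between the minima at the two ends of the path at B3LYP-D3(BJ)/def2-SVP in the gas phase.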